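`O=[C:3]=[CH:2]Br.COC(OC)[CH:5]=[O:7]`

C2-C5 forms and C3-O7 forms, while C2-C3 drops to a single bond and C5-O7 drops to a single bond: any honest account of this step has to contain those four changes. What are the molecules that carry them? One partner is `O=[C:3]=[CH:2]Br`, where C3 holds a double bond to C2 and another to its own oxygen, and C2 bears the bromine. The other is the aldehyde `COC([CH:5]=[O:7])OC`, with two methoxy groups on the carbon next to C5. The product `COC(OC)[C@H:5]1[O:7][C:3](=O)[C@H:2]1Br` holds a four-membered ring. Its ring runs through C2, C3, O7 and C5, with the bromine still on C2 and C3 keeping its own oxygen as a carbonyl group.

What has to be known before a barrier for this step means anything? The first thing is where the structures came from. The saddle point and the minima on both sides were optimised at B3LYP-D3(BJ)/def2-SVP, and every other level here is a single point on those geometries. That leaves open questions. How far does the barrier differ from level to level? In which direction does each change go? And what happens to the reaction energy?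

A convention comes first: unless something else is named, an energy here is an electronic energy at B3LYP-D3(BJ)/def2-SVP in the gas phase, and a barrier is counted from the separated molecules.

Begin with the two changes that keep the basis set of the optimisation. In electronic energy in the gas phase, the change from B3LYP-D3(BJ)/def2-SVP to B3LYP/def2-SVP//B3LYP-D3(BJ)/def2-SVP raises the barrier, counted from the separated molecules, by 6.8 kcal/mol. The second change of this kind brings in another name for the method: in electronic energy in the gas phase, the change from B3LYP-D3(BJ)/def2-SVP to PBE0-D3(BJ)/def2-SVP//B3LYP-D3(BJ)/def2-SVP lowers the barrier, counted from the separated molecules, by 1.4 kcal/mol. The third change touches the basis set: in electronic energy in the gas phase, the change from B3LYP-D3(BJ)/def2-SVP to B3LYP-D3(BJ)/def2-TZVP//B3LYP-D3(BJ)/def2-SVP raises the barrier, counted from the separated molecules, by 2.3 kcal/mol.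

Those are differences, and a difference needs its two ends. What are the barriers themselves? At the level of the geometries, the calculation has a 15.5 kcal/mol barrier in electronic energy above the separated molecules at B3LYP-D3(BJ)/def2-SVP in the gas phase. In the same order as the changes, the first single point gives a 22.3 kcal/mol barrier in electronic energy above the separated molecules at B3LYP/def2-SVP//B3LYP-D3(BJ)/def2-SVP in the gas phase. The second returns a 14.1 kcal/mol barrier in electronic energy above the separated molecules at PBE0-D3(BJ)/def2-SVP//B3LYP-D3(BJ)/def2-SVP in the gas phase. The third, with its other basis set, comes out as a 17.8 kcal/mol barrier in electronic energy above the separated molecules at B3LYP-D3(BJ)/def2-TZVP//B3LYP-D3(BJ)/def2-SVP in the gas phase.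

What remains is the comparison of the two sides, the separate reactants and the product with its closed ring. The level of the geometries has a reaction energy in electronic energy between the separate, relaxed molecules of the two sides at B3LYP-D3(BJ)/def2-SVP in the gas phase that comes to -38.7 kcal/mol. The first single point gives a reaction energy in electronic energy between the separate, relaxed molecules of the two sides at B3LYP/def2-SVP//B3LYP-D3(BJ)/def2-SVP in the gas phase that comes to -33.0 kcal/mol. The second returns a reaction energy in electronic energy between the separate, relaxed molecules of the two sides at PBE0-D3(BJ)/def2-SVP//B3LYP-D3(BJ)/def2-SVP in the gas phase that comes to -46.5 kcal/mol. The third comes out with a reaction energy in electronic energy between the separate, relaxed molecules of the two sides at B3LYP-D3(BJ)/def2-TZVP//B3LYP-D3(BJ)/def2-SVP in the gas phase that comes to -32.8 kcal/mol.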